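Let us put on the board what the forecaster could see, and what it could not. It had the two drawings, the list of bonds that change, the method and the medium. It had no energy, no distance and no bond order from the calculation.

The starting material is `O[CH:3]1[CH:4]=[CH:6][NH:1][NH:5]1`, a ring of five atoms as drawn. Going round, C3 carries the hydroxyl group and is joined to C4 on one side and to N5 on the other. C4 and C6 share the double bond of the ring, C6 is joined to N1, and N1 is joined to N5. On the right-hand side of the arrow we have two molecules, `[H]/[N:1]=[NH+:5]\[CH-:3]O` and `[CH:6]#[CH:4]`. Reading one drawing against the other, C3-C4 breaks and N1-C6 breaks. C4 and C6 leave as a two-carbon molecule with a triple bond. What remains is a chain of three atoms, N1, N5 and C3, drawn with N1-N5 now a double bond, a positive formal charge on N5 and a negative one on C3, and the hydroxyl group stays on C3. Every hydrogen stays on the atom that carries it at the start.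

Now the forecast. The forecaster reasoned that the ring trades two sigma bonds for one extra pi bond and a charge-separated fragment, so that the step should cost a great deal of energy. From that cost it inferred that the transition state should look like the products, with both breaking bonds already stretched. The forecaster thought that the hydroxyl group on C3 would make C3-C4 the weaker and more polarised of the two bonds (probably a mistake as to polarity, since a carbon-nitrogen bond is normally more polar than a carbon-carbon one), so it expected C3-C4 to be stretched somewhat further than N1-C6. For the barrier, the forecaster pictured an easy reverse reaction and expected the forward barrier to be that small climb set on top of the reaction energy.

So much for what the drawings suggested to it. We turn to the optimised geometries, and we take the bond at the hydroxyl-bearing carbon as our starting point. In the ring we have a C3-C4 distance of 1.51 Å at the reactant end of the path, and at the saddle point a C3-C4 distance of 2.33 Å at the transition state. On that distance, the forecast of 2.25 Å for C3-C4 came out 0.08 Å too short, which counts as a hit.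

Next the bond on the nitrogen side. The ring has an N1-C6 distance of 1.40 Å at the reactant end of the path, and the saddle point has an N1-C6 distance of 2.31 Å at the transition state. The forecast of 2.10 Å for N1-C6 came out 0.21 Å too short.

Lengths are one way of asking how much of each bond is left; bond orders are another. A word on terms: by bond order is meant the Wiberg bond order in the IAO basis, by charge the IAO charge, at B3LYP-D3(BJ)/def2-SVP. Side by side, the bond order of C3-C4 at the transition state, 0.27, and that of N1-C6, 0.28, are about the same. Counted against the products, C3-C4 has covered 74% of the way to its product bond order at the transition state, and N1-C6 has covered 77% of the way to its product bond order. Across the pair, the two breaking bonds have made 75% of their change in bond order on average. Two of the bonds that stay in place show a C3-N5 bond order of 1.33 and a C6-C4 bond order of 2.63. The reacting atoms form a ring of five atoms at this point, and the path runs in one stage. As to where the saddle point lies between the two ends, the blind forecast that the transition state would be late holds: the transition state is late.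

What remains is the height of the hill, and before we write an energy on the board we fix the convention: unless something else is named, an energy here is an electronic energy at ωB97M-V/def2-TZVP on geometries from B3LYP-D3(BJ)/def2-SVP in the gas phase, and a barrier is counted from the minimum at the reactant end of the path. Between ring and fragments, the calculation finds a reaction energy in electronic energy between the minima at the two ends of the path at ωB97M-V/def2-TZVP//B3LYP-D3(BJ)/def2-SVP in the gas phase that comes to 71.3 kcal/mol. For the climb to the saddle point we get a barrier of 81.7 kcal/mol in electronic energy above the minimum at the reactant end of the path at ωB97M-V/def2-TZVP//B3LYP-D3(BJ)/def2-SVP in the gas phase. Against that number, the blind forecast of 48.0 kcal/mol for the barrier in electronic energy above the minimum at the reactant end of the path at ωB97M-V/def2-TZVP//B3LYP-D3(BJ)/def2-SVP in the gas phase came out 33.7 kcal/mol too low.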